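`COC/[N:4]=[C:6](\C)[O:1][C:9](C)=O>>COC[N:4]([C:6](C)=[O:1])[C:9](C)=O`

`C[C:9](=O)[O:1]/[C:6](C)=[N:4]/c1cccc(Cl)c1>>C[C:9](=O)[N:4](c1cccc(Cl)c1)[C:6](C)=[O:1]`

As drawn, from left to right, either reaction is a Mumm rearrangement.

Both the methoxymethyl member and the 3-chlorophenyl member start from the same reacting chain: an acetyl group on O1, and a carbon C6 that bears a methyl group, O1 and a double bond to N4. C9 is the carbonyl carbon of that acetyl group, joined to O1 by a single bond. In both reactions N4-C9 forms and O1-C9 breaks, while C6-O1 rises to a double bond and C6-N4 drops to a single bond. Each reactant and its product are isomers. The one group that is changed is the substituent on N4, an atom that gains a bond in the reaction. In the methoxymethyl member N4 carries a methylene carbon, which is bonded to the oxygen of a methoxy group. In the 3-chlorophenyl member N4 carries a benzene ring directly, with chlorine at the meta position relative to the ring carbon bonded to N4. The products are imides: N4 carries two acetyl groups, one built on C6 with O1 as its carbonyl oxygen and one built on C9, beside the group that differs.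

Both members' barriers are counted from the reactant at its lowest located minimum; the numbers compared are electronic energies in the gas phase; two barriers that lie 1.0 kcal/mol or less apart count as too close to call; one set of geometries, from B3LYP-D3(BJ)/def2-SVP, serves both levels. At B3LYP/def2-SVP one finds a barrier of 16.7 kcal/mol for the methoxymethyl member and of 18.6 kcal/mol for the 3-chlorophenyl member; the gap is 1.9 kcal/mol, and the lower barrier is the methoxymethyl member's. For the methoxymethyl member the barrier at B3LYP-D3(BJ)/def2-SVP is 16.4 kcal/mol, for the 3-chlorophenyl member it is 17.7 kcal/mol; between the two lies a gap of 1.3 kcal/mol, the methoxymethyl member being the lower. The methoxymethyl member's barrier moves by -0.3 kcal/mol from B3LYP/def2-SVP to B3LYP-D3(BJ)/def2-SVP, the 3-chlorophenyl member's by -0.9 kcal/mol: the gap (the 3-chlorophenyl member's barrier less the methoxymethyl member's) goes from +1.9 kcal/mol to +1.3 kcal/mol and so moves by 0.6 kcal/mol. With 136 pairs of 109 reactions of this class counted, a single barrier moves by a median of 1.3 kcal/mol, the gap of a pair by a median of 0.6 kcal/mol, signs left aside; eight of ten gaps stay within 1.4 kcal/mol; 92 of the pairs have a gap that is called at B3LYP/def2-SVP: at B3LYP-D3(BJ)/def2-SVP the order is kept in 67 of these, turned round in none and too close to call in 25; the count takes in this pair too. Turning to a further pair of the class, the estimate of the gap at B3LYP-D3(BJ)/def2-SVP is the gap at B3LYP/def2-SVP, to within 1.4 kcal/mol in eight cases of ten; a single barrier is another matter: its median move, 1.3 kcal/mol, is at least twice the gap's, 0.6 kcal/mol; the 1.4 kcal/mol comes from the spread of the gaps' moves and says nothing of the error of either level. The gap of this pair moves by 0.6 kcal/mol, which lies within the 1.4 kcal/mol that covers eight cases of ten; the methoxymethyl member has the lower barrier at B3LYP/def2-SVP and at B3LYP-D3(BJ)/def2-SVP alike: the order holds.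

How often such an estimate holds was counted on some computed cases of the class; for further cases it may hold less often.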